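A: Here is the step as drawn: `Cc1c(Cl)cccc1-n1c2ncccc2[nH:2][c:7]1=[O:1].C[OH:3]>>Cc1c(Cl)cccc1-n1c2ncccc2[n:2][c:7]1[OH:1].C[OH:3]`. The substrate has a five-membered ring fused to a pyridine ring. In the five-membered ring, C7 carries the carbonyl oxygen O1 and sits between N2, which bears H2, and a nitrogen bearing a phenyl ring with methyl and chloro groups. The methanol brings O3 with its hydrogen H3.

B: And on the right-hand side?

A: In the product O1 bears the former H3, N2 has lost H2, and the methanol holds the former H2 on O3. So O1-H3 and H2-O3 form, while N2-H2 and H3-O3 break. The change drawn is a proton shift from a nitrogen to the oxygen of the carbonyl group beside it, with methanol carrying the proton.

B: What could somebody reason from the drawing alone? Start with the height.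

A: The forecaster had the structures, the changing bonds, the method and what was asked, and no number. The forecaster judged that one methanol carrying the protons would be easier than a direct four-centre shift. The forecaster pictured a transition state with ion-pair character. It would resemble a protonated carbonyl beside a methoxide-like methanol. The forecaster reasoned that no charge stabilization would be available in the gas phase, and that this would weigh on the barrier.

B: And the lengths of the bonds to O3?

A: The forecaster expected an uphill step, and therefore a late transition state. The forecaster argued that the carbonyl oxygen should be the better base, so H3 should sit beyond the midpoint toward O1. That should leave H3-O3 clearly stretched. The forecaster mistook the proton on N2 for the poorer acid, though this N-H is more acidic than methanol's O-H, and so reasoned that H2 should leave N2 slightly less readily. It expected H2 to stand well toward O3 all the same, because the methanol would need a proton back as it gave up H3.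

B: Now the calculation. What is its setting?

A: Both energies and geometries rest on OrbMol v2 (a neural network potential). The potential stands in for ωB97M-V with def2-TZVPD. A small network taught on like steps at the potential's target DFT level adjusted the electronic energies and left the geometries unchanged. The scale is gas-phase electronic energy, from the complex of the two partners.

B: How high is the step, then?

A: The step has an energy change of 8.2 kcal/mol from one end of the path to the other, the products lying together as one complex. The transition state comes with an activation barrier of 18.4 kcal/mol, and the blind forecast of 23.0 kcal/mol for the barrier lay 4.6 kcal/mol too high. Only one starting conformer and arrangement of the partners was followed.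

B: Now the geometry. Take the two outer pictures, then the saddle point.

A: The reactant shows N2-H2 of length 1.01 Å at the path's start and H3-O3 at 0.97 Å at the path's start. The product shows an O1-H3 distance of 1.00 Å at the product end of the path and H2-O3 at 0.98 Å at the product end of the path. The saddle point has O1-H3 at 1.33 Å at the saddle and N2-H2 at 1.39 Å at the transition state.

B: What do the bond orders say about that picture?

A: The Wiberg bond orders come from GFN2-xTB. The two bonds around H3 and H2 that reach O1 and N2 carry a bond order of 0.30 for O1-H3 in the transition state and a bond order of 0.30 for N2-H2. The two bonds to O3 carry a bond order of 0.55 for H2-O3 and a bond order of 0.54 for H3-O3. Around C7, the same picture has a bond order of 1.32 for C7-N2 and a bond order of 1.36 for C7-O1.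

B: Which leaves the lengths of the two bonds to O3. Take H2 there.

A: The saddle point holds H2-O3 at 1.13 Å in the transition structure. The forecast of 1.20 Å for H2-O3 came out 0.07 Å too long.

B: And the methanol's own hydrogen?

A: Its bond stands with H3-O3 at 1.13 Å at the transition state, and the forecast of 1.30 Å for H3-O3 lay 0.17 Å too long. Both protons sit nearest O3, so the guess of a protonated carbonyl beside a methoxide-like methanol, with H3 beyond the midpoint, did not hold. Nor did the guess that H2 would leave less readily, as N2-H2 is stretched further than H3-O3. Zero-point energy is left out of the electronic energies, and a hydrogen moves in this step.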